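In the azide `N#Cc1cccc([N:1]=[N+:5]=[N-:2])c1`, N1 carries the benzene ring with its cyano group, N5 stands in the middle of the nitrogen chain with no group of its own, and N2 is the open end of that chain. In the alkene `CO[C:6](C)=[CH2:4]`, C6 carries a methoxy group and a methyl group, while C4 is a methylene end. What has to be known at the outset is how these ends can meet. Each end of the chain can reach either end of the alkene, which leaves two pairings. One pairing, the substituted carbon at substituted nitrogen path, is drawn `N#Cc1cccc([N:1]=[N+:5]=[N-:2])c1.CO[C:6](C)=[CH2:4]>>CO[C@@:6]1(C)[N:1](c2cccc(C#N)c2)[N:5]=[N:2][CH2:4]1`: N1-C6 forms and N2-C4 forms. The other, the substituted carbon at terminal nitrogen path, is drawn `N#Cc1cccc([N:1]=[N+:5]=[N-:2])c1.CO[C:6](C)=[CH2:4]>>CO[C@@:6]1(C)[N:2]=[N:5][N:1](c2cccc(C#N)c2)[CH2:4]1`: N1-C4 forms and N2-C6 forms. Either product holds a ring of five atoms, three nitrogens and two carbons, and C6 and C4 end up joined by a single bond, as do N1 and N5. The drawings alone give no barrier for either pairing.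

What could one reason from these structures without a calculation? The forecaster reasoned that the oxygen lone pair would push density onto C4. It reasoned that C6 would be the end able to tolerate positive charge. The forecaster thought that the cyano group would make the azide a better electrophile, with N2 as its electrophilic site. The forecaster argued that N1 would be less electrophilic because it shares its density with the ring. It judged that the nucleophilic C4 should reach for N2. The forecaster expected that the substituted carbon at substituted nitrogen path would have the lower barrier, and it guessed a size for the gap as well.

Energies are given in electronic energy at ωB97M-V/def2-TZVP//B3LYP-D3(BJ)/def2-SVP in the gas phase and a barrier is counted from the separated molecules, unless something else is named. Taking the two barriers as computed, the blind forecast that the substituted carbon at substituted nitrogen path would have the lower barrier holds: the barrier in electronic energy above the separated molecules at ωB97M-V/def2-TZVP//B3LYP-D3(BJ)/def2-SVP in the gas phase on the substituted carbon at substituted nitrogen path, 18.3 kcal/mol, is lower than that on the substituted carbon at terminal nitrogen path, 26.5 kcal/mol. The blind forecast of 4.0 kcal/mol for the gap by which the substituted carbon at substituted nitrogen path would lie below the other, both barriers taken in electronic energy above the separated molecules at ωB97M-V/def2-TZVP//B3LYP-D3(BJ)/def2-SVP in the gas phase, came out 4.2 kcal/mol too small. In the calculation, the barrier in electronic energy above the separated molecules at ωB97M-V/def2-TZVP//B3LYP-D3(BJ)/def2-SVP in the gas phase of the substituted carbon at terminal nitrogen path lies 8.2 kcal/mol above that of the substituted carbon at substituted nitrogen path. The substituted carbon at substituted nitrogen path is favoured over the substituted carbon at terminal nitrogen path, of the paths computed. What does the geometry's own level give for the same two barriers? The barrier in electronic energy above the separated molecules at B3LYP-D3(BJ)/def2-SVP in the gas phase on the substituted carbon at terminal nitrogen path, 19.3 kcal/mol, is higher than that on the substituted carbon at substituted nitrogen path, 10.8 kcal/mol. And what of the products, once the rings are closed? The reaction energy in electronic energy between the separate, relaxed molecules of the two sides at ωB97M-V/def2-TZVP//B3LYP-D3(BJ)/def2-SVP in the gas phase on the substituted carbon at terminal nitrogen path, -28.9 kcal/mol, is higher than that on the substituted carbon at substituted nitrogen path, -31.1 kcal/mol.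

That leaves the transition states, and what has to be asked of them is how they differ in bonding and in charge. By bond order is meant the Wiberg bond order in the IAO basis, by charge the IAO charge, at B3LYP-D3(BJ)/def2-SVP. How far along the path do they stand? The transition state is early in both paths. And how far have the forming bonds come? The mean share of their change in bond order that the two forming bonds have made at the transition state of the substituted carbon at substituted nitrogen path, 33%, and that at the transition state of the substituted carbon at terminal nitrogen path, 34%, are about the same. Do the two forming bonds of one path keep pace with each other? The synchronicity at the transition state of the substituted carbon at terminal nitrogen path, 1.00, is larger than that at the transition state of the substituted carbon at substituted nitrogen path, 0.65. Bond by bond, at the transition state of the substituted carbon at substituted nitrogen path, N1-C6 is less advanced than N2-C4.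

Next come the atoms. Where does charge sit at N1? The charge on N1 at the transition state of the substituted carbon at substituted nitrogen path, -0.25 e, is more negative than that at the transition state of the substituted carbon at terminal nitrogen path, -0.17 e. The two carbon ends carry 0.28 e on C6 at the transition state of the substituted carbon at substituted nitrogen path and -0.35 e on C4. Across the fork, the same two ends carry 0.21 e on C6 at the transition state of the substituted carbon at terminal nitrogen path and -0.27 e on C4. One nitrogen remains, the open end of the chain: the charge on N2 at the transition state of the substituted carbon at terminal nitrogen path, -0.19 e, is more negative than that at the transition state of the substituted carbon at substituted nitrogen path, -0.15 e. And the charge on N2 at the transition state: does it go along with the barrier here?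

In this pair the lower barrier in electronic energy above the separated molecules at ωB97M-V/def2-TZVP//B3LYP-D3(BJ)/def2-SVP in the gas phase goes with the less negative charge on N2 at the transition state.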